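`C[CH:4]=[C:9]=O.CC(C)(C)[CH:2]=[C:6]=O`

A methyl group sits on C4 of `C[CH:4]=[C:9]=O`, and C4 is double-bonded to the carbonyl carbon C9. A tert-butyl group sits on C2 of `CC(C)(C)[CH:2]=[C:6]=O`, and C2 is double-bonded to the carbonyl carbon C6. The two molecules combine as `C[CH:4]=[C:9]=O.CC(C)(C)[CH:2]=[C:6]=O>>CC(C)(C)[C@H:2]1[C:9](=O)[C@H:4](C)[C:6]1=O`. Two bonds form, C4-C6 and C9-C2, and C4-C9 and C2-C6 each drop to a single bond. The product holds a four-membered carbon ring with two ketone groups. The step drawn here, read from left to right, is a [2+2] cycloaddition of two ketenes to a cyclobutane-1,3-dione.

The forecaster pictured one end carbon attacking the central carbon of the other molecule. It reasoned that alkyl groups on the end carbons should aid that attack. The tert-butyl group next to C2 was expected to hinder the approach, and the forecaster concluded that the barrier should stand above that of an unsubstituted pair. For the energy of the step, the forecaster reasoned that exchanging two cumulated double bonds for two sigma bonds and two ordinary ketone groups should release energy. It expected the four-membered ring and the lost substituent stabilisation of each separate molecule to offset part of that gain.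

Barriers are counted from the separated molecules; unless something else is named they are given in electronic energy, in the gas phase, at ωB97M-V/def2-TZVP//B3LYP-D3(BJ)/def2-SVP. The calculation finds a barrier of 18.5 kcal/mol in electronic energy above the separated molecules at ωB97M-V/def2-TZVP//B3LYP-D3(BJ)/def2-SVP in the gas phase. On the height of the climb, the blind forecast of 29.0 kcal/mol for the barrier in electronic energy above the separated molecules at ωB97M-V/def2-TZVP//B3LYP-D3(BJ)/def2-SVP in the gas phase lies 10.5 kcal/mol over the calculated value.

One and the same saddle point can be quoted with several numbers, all of them correct. With the saddle point and the minima on both sides kept as optimised at B3LYP-D3(BJ)/def2-SVP, the barrier in electronic energy above the separated molecules in the gas phase comes to 14.6 kcal/mol at B3LYP-D3(BJ)/def2-SVP, 11.8 kcal/mol at PBE0-D3(BJ)/def2-SVP, 16.9 kcal/mol at ωB97X-D/def2-SVP, 19.2 kcal/mol at ωB97X-D/def2-TZVP and 18.5 kcal/mol at ωB97M-V/def2-TZVP. Each of three levels can then be set beside the one that supplied the geometries. Set against B3LYP-D3(BJ)/def2-SVP, PBE0-D3(BJ)/def2-SVP//B3LYP-D3(BJ)/def2-SVP lowers the barrier, counted from the separated molecules, by 2.8 kcal/mol, both in electronic energy in the gas phase. The next comparison runs the other way: set against B3LYP-D3(BJ)/def2-SVP, ωB97X-D/def2-SVP//B3LYP-D3(BJ)/def2-SVP raises the barrier, counted from the separated molecules, by 2.3 kcal/mol, both in electronic energy in the gas phase. With the wider basis set, set against B3LYP-D3(BJ)/def2-SVP, ωB97X-D/def2-TZVP//B3LYP-D3(BJ)/def2-SVP raises the barrier, counted from the separated molecules, by 4.6 kcal/mol, both in electronic energy in the gas phase.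

Last comes the medium, through four continuum settings. For the first solvent, going from the gas phase to a conductor-like polarizable continuum model of acetonitrile at B3LYP-D3(BJ)/def2-SVP, in electronic energy, lowers the barrier, counted from the separated molecules, by 5.4 kcal/mol, and going from the gas phase to the SMD (solvation model based on density) continuum model of acetonitrile at B3LYP-D3(BJ)/def2-SVP, in electronic energy, lowers the barrier, counted from the separated molecules, by 5.4 kcal/mol. For the second solvent, going from the gas phase to a conductor-like polarizable continuum model of toluene at B3LYP-D3(BJ)/def2-SVP, in electronic energy, lowers the barrier, counted from the separated molecules, by 2.8 kcal/mol, and going from the gas phase to the SMD (solvation model based on density) continuum model of toluene at B3LYP-D3(BJ)/def2-SVP, in electronic energy, lowers the barrier, counted from the separated molecules, by 1.9 kcal/mol.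

The path ends in the cyclobutane-1,3-dione, with a reaction energy in electronic energy between the minima at the two ends of the path at B3LYP-D3(BJ)/def2-SVP in the gas phase that comes to -26.0 kcal/mol. Its companion figure is a reaction energy in electronic energy between the minima at the two ends of the path at ωB97M-V/def2-TZVP//B3LYP-D3(BJ)/def2-SVP in the gas phase that comes to -26.7 kcal/mol. A third figure is a reaction energy in electronic energy between the separate, relaxed molecules of the two sides at ωB97M-V/def2-TZVP//B3LYP-D3(BJ)/def2-SVP in the gas phase that comes to -30.5 kcal/mol. For the energy of the whole reaction, the blind forecast of -21.0 kcal/mol for the reaction energy in electronic energy between the separate, relaxed molecules of the two sides at ωB97M-V/def2-TZVP//B3LYP-D3(BJ)/def2-SVP in the gas phase lies 9.5 kcal/mol over the calculated value.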